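`Cl[C:9]#[N+:8][N-:3]c1ccccc1.COB(OC)[C:6]#[CH:2]>>COB(OC)[c:6]1[c:9](Cl)[n:8][n:3](-c2ccccc2)[cH:2]1`

`Cl[C:9]#[N+:8][N-:3]c1ccccc1.c1ccc([C:6]#[CH:2])nc1>>Cl[c:9]1[n:8][n:3](-c2ccccc2)[cH:2][c:6]1-c1ccccn1`

Read from left to right, both reactions drawn here are of one class: each is a 1,3-dipolar cycloaddition of a nitrile imine to an alkyne.

One thing changes between the two structures: the group on C6 of the alkyne. In the dimethoxyboryl member, C6 carries a boron atom with two methoxy groups on it. In the 2-pyridyl member, C6 carries a pyridine ring, joined through the ring carbon next to the ring nitrogen. That group sits directly on a reacting atom. C6 and C2 are the two ends of a carbon-carbon triple bond, and C2 holds a hydrogen.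

The other partner is the same molecule in both reactions, a chain of C9, N8 and N3. C9 carries a chlorine and is triple-bonded to N8, which bears a positive formal charge. N8 is singly bonded to N3, which bears a negative formal charge and a phenyl ring.

Two bonds form in each reaction: C9-C6 and N3-C2. They close a five-membered ring of C9, N8, N3, C2 and C6. No bond breaks, and no atom leaves either molecule. C9-N8 and C6-C2, drawn as triple bonds in the reactants, are ring bonds in the product.

Each product is a pyrazole. N3 carries the phenyl ring, C9 the chlorine, C2 the hydrogen, and C6 its dimethoxyboryl or 2-pyridyl group, while N8 carries no substituent.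

Both members' barriers are counted from the separated molecules; at 1.0 kcal/mol or less a gap counts as too close to call; both levels use one set of geometries, optimised at B3LYP-D3(BJ)/def2-SVP; every barrier below is an electronic energy in the gas phase. At M06-2X/def2-TZVP the barrier is 4.5 kcal/mol for the dimethoxyboryl member and 6.1 kcal/mol for the 2-pyridyl member; the dimethoxyboryl member's is the lower by 1.6 kcal/mol. The barriers at ωB97M-V/def2-TZVP are 2.7 kcal/mol for the dimethoxyboryl member and 4.4 kcal/mol for the 2-pyridyl member; the dimethoxyboryl member's is the lower by 1.7 kcal/mol. The barriers move by -1.8 kcal/mol for the dimethoxyboryl member and by -1.7 kcal/mol for the 2-pyridyl member between M06-2X/def2-TZVP and ωB97M-V/def2-TZVP; taken as the 2-pyridyl member's barrier less the dimethoxyboryl member's, the gap is +1.6 kcal/mol at M06-2X/def2-TZVP and +1.7 kcal/mol at ωB97M-V/def2-TZVP, a move of 0.1 kcal/mol. Over 97 counted pairs, made of 120 reactions of this class, the sizes of the moves have these medians: 1.6 kcal/mol for a barrier, 0.2 kcal/mol for a gap; for eight of ten gaps the move is 0.6 kcal/mol or less; counted over the 60 pairs whose gap is called at M06-2X/def2-TZVP: the same order at ωB97M-V/def2-TZVP in 56, the other order in none, too close to call in 4; the count takes in this pair too. Should a further pair of this class come up, the gap at M06-2X/def2-TZVP stands for the gap at ωB97M-V/def2-TZVP, give or take 0.6 kcal/mol in eight cases of ten; against a gap's 0.2 kcal/mol, a barrier's own median move is 1.6 kcal/mol: twice as much or more; these numbers are on the change of level alone, not on how true either level is. This pair's gap moves by 0.1 kcal/mol, within the allowance of 0.6 kcal/mol; and the order stands: the lower barrier is the dimethoxyboryl member's at M06-2X/def2-TZVP and at ωB97M-V/def2-TZVP.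

How often such an estimate holds was counted on some computed cases of the class; for further cases it may hold less often.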